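`C[C:3](=[O:4])[C:8](C)(C)[CH2:2][CH3:9]`

Six atoms carry everything that happens here: O4, C3, C8, C2, C9 and H9, which form a ring of six atoms at the transition state. In the ketone `C[C:3](=[O:4])[C:8](C)(C)[CH2:2][CH3:9]` the carbonyl oxygen O4 reaches round to a hydrogen of the terminal methyl group. O4-H9 forms, H9-C9 breaks and C8-C2 breaks. The fragments are ethene, `C=C`, and the enol `CC(C)=C(C)O`.

What is changed? The aldehyde `C[C:8](C)([CH:3]=[O:4])[CH2:2][CH3:9]` carries a hydrogen on C3 where the ketone carries a methyl group. C3 is a ring atom. It keeps all its neighbours, and it stands between O4, which takes up H9, and C8, which gives up C2.

What does this exchange do to the height of the barrier? For the energies, barriers are counted from the minimum at the reactant end of the path; unless something else is named they are given in electronic energy, in the gas phase, at ωB97M-V/def2-TZVP//B3LYP-D3(BJ)/def2-SVP. In the calculation, from the hydrogen member to the methyl member the barrier in electronic energy above the minimum at the reactant end of the path at ωB97M-V/def2-TZVP//B3LYP-D3(BJ)/def2-SVP in the gas phase goes up by 1.1 kcal/mol, from 60.3 kcal/mol to 61.4 kcal/mol.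

The oxygen is bonded directly to C3. How far has its new bond to hydrogen come at each saddle point? A word on the measures: by bond order is meant the Wiberg bond order in the IAO basis, by charge the IAO charge, at B3LYP-D3(BJ)/def2-SVP. For this bond, the share of its change in bond order that O4-H9 has made at the transition state of the hydrogen member, 54%, and that at the transition state of the methyl member, 59%, are about the same.

The same hydrogen is leaving C9. For that bond, the share of its change in bond order that C9-H9 has made at the transition state of the hydrogen member, 57%, and the share of its change in bond order that H9-C9 has made at the transition state of the methyl member, 61%, are about the same. Within the aldehyde, at the transition state of the hydrogen member, C9-H9 and O4-H9 are about equally far along.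

On the other side of C3 lies C8. What of its bond to C2? The computed bond orders say that the share of its change in bond order that C8-C2 has made at the transition state of the hydrogen member, 65%, and that at the transition state of the methyl member, 62%, are about the same. Within the ketone, at the transition state of the methyl member, C8-C2 and H9-C9 are about equally far along.

Where does charge sit on the ring? Begin with the oxygen: the charge on O4 at the transition state of the hydrogen member, -0.45 e, and that at the transition state of the methyl member, -0.46 e, are about the same. For the hydrogen in transit, the charge on H9 at the transition state of the hydrogen member, 0.25 e, and that at the transition state of the methyl member, 0.26 e, are about the same. At the carbon it leaves, the charge on C9 at the transition state of the hydrogen member, -0.42 e, and that at the transition state of the methyl member, -0.42 e, are about the same.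

The two carbons of the carbon-carbon bond that opens remain. On the ethene side, the charge on C2 at the transition state of the hydrogen member, -0.20 e, and that at the transition state of the methyl member, -0.20 e, are about the same. On the enol side, the charge on C8 at the transition state of the hydrogen member, 0.00 e, and that at the transition state of the methyl member, -0.01 e, are about the same.

Where along its path does each saddle point lie? By the bond orders, the transition state of the hydrogen member is central, while the transition state of the methyl member is late.

Where does each step end? Between the two ends of the path, the reaction energy in electronic energy between the minima at the two ends of the path at ωB97M-V/def2-TZVP//B3LYP-D3(BJ)/def2-SVP in the gas phase for the methyl member, 36.5 kcal/mol, is higher than that for the hydrogen member, 33.5 kcal/mol.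

What do the barriers look like at the level of the geometries themselves? The aldehyde has a barrier for the hydrogen member of 54.1 kcal/mol in electronic energy above the minimum at the reactant end of the path at B3LYP-D3(BJ)/def2-SVP in the gas phase. The ketone has a barrier for the methyl member of 55.0 kcal/mol in electronic energy above the minimum at the reactant end of the path at B3LYP-D3(BJ)/def2-SVP in the gas phase.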